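Which bonds have to be made and broken in `[CH3:8][OH:7].C[C:3](C)=[N:4]c1c(F)c(F)c(F)c(F)c1F>>[CH2:8]=[O:7].C[CH:3](C)[NH:4]c1c(F)c(F)c(F)c(F)c1F`, and what do the reacting atoms carry on each side?

As drawn, from left to right, this step is an uncatalysed transfer of two hydrogens from an alcohol to an imine.

Two bonds form, H8-C3 and H7-N4, and two break, H8-C8 and O7-H7. The left side holds two molecules. One is methanol, `[CH3:8][OH:7]`: its single carbon, C8, carries three hydrogens, H8 among them, and is bonded to O7, which carries H7. The other is an imine, `C[C:3](C)=[N:4]c1c(F)c(F)c(F)c(F)c1F`. Its C3 bears two methyl groups and is doubly bonded to N4, and N4 bears a six-membered aromatic carbon ring. The ring carbon bonded to N4 has no fluorine, and each of the other five ring carbons has one. The right side holds formaldehyde, `[CH2:8]=[O:7]`, and an amine, `C[CH:3](C)[NH:4]c1c(F)c(F)c(F)c(F)c1F`. H8 passes from C8 to C3, and H7 passes from O7 to N4. The two hydrogens leave adjacent atoms of one molecule and arrive on adjacent atoms of the other. C8-O7 rises to a double bond, and C3-N4 drops to a single bond. In formaldehyde, C8 carries two hydrogens and O7 carries none. In the amine, C3 bears the former H8, N4 and the two methyl groups, and N4 bears the former H7, C3 and the ring. No atom on either side carries a formal charge.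

One set of geometries, optimised at B3LYP-D3(BJ)/def2-SVP, serves both levels; by reaction energy is meant the difference between the separate, relaxed molecules of the two sides; all energies are electronic energies in the gas phase.

The reaction energy of this step is -2.3 kcal/mol at B3LYP-D3(BJ)/def2-SVP, 0.6 kcal/mol at ωB97M-V/def2-TZVP; the shift is +2.9 kcal/mol; so the reaction energy changes sign with the level.

In this class, with 168 steps counted, the shift has a median of +1.7 kcal/mol, eight of ten from +0.2 kcal/mol to +2.8 kcal/mol; this step, one of those counted, lies over that span.

On a further step of the class, the reaction energy at ωB97M-V/def2-TZVP is estimated as the one at B3LYP-D3(BJ)/def2-SVP plus 1.7 kcal/mol; 1.5 kcal/mol is the margin, as far as that span reaches from the median; it is the shift's spread that the margin measures: how near either level comes to the true value is another matter.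

On this step: -2.3 kcal/mol plus 1.7 kcal/mol gives -0.6 kcal/mol, where ωB97M-V/def2-TZVP gives 0.6 kcal/mol; the two values lie 1.2 kcal/mol apart, inside the margin; since the margin is the span's longer side, a step beyond the end nearer the median can still lie inside it.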